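`C[C:5]1(C)[CH:3]=[C:8](c2cc(F)cc(F)c2)[CH:4]=[CH:2][S:7]1>>C[C:5](C)=[CH:3]/[C:8](c1cc(F)cc(F)c1)=[CH:4]\[CH:2]=[S:7]` is the 3,5-difluorophenyl member, `CCO[C:8]1=[CH:3][C:5](C)(C)[S:7][CH:2]=[CH:4]1>>CCO/[C:8]([CH:3]=[C:5](C)C)=[CH:4]/[CH:2]=[S:7]` the ethoxy member. The two reactions shown share their class: either one, taken from left to right as drawn, is a six-electron ring opening of a 2H-thiopyran, in which the bond from sulfur to the saturated ring carbon breaks, to an open-chain thiocarbonyl compound with a cis middle double bond.

Same in both: a six-membered ring of one sulfur and five carbons on the left-hand side, an open chain on the right-hand side. Atom by atom, the left-hand ring has S7 bonded to C2 and to C5, C5 carrying two methyl groups and bonded to C3, C3 double-bonded to C8, C8 bonded to C4, and C4 double-bonded to C2. On the right-hand side, S7-C5 is gone, and that opens the ring. S7-C2, C5-C3 and C8-C4 each rise to a double bond. C3-C8 and C4-C2 each drop to a single bond. The chain reads C5, C3, C8, C4, C2, S7, with S7 at its end and the methyl groups on C5 at the other.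

The one group that changes is the group on C8. In the 3,5-difluorophenyl member, C8 carries the 3,5-difluorophenyl ring, attached through a ring carbon. In the ethoxy member, C8 carries the ethoxy group, attached through its oxygen. On both sides the group sits directly on C8, an atom with two bonds on the list of changes, C3-C8 and C8-C4. From there it is two bonds to C5 and three bonds to S7, the two atoms of the broken bond.

The structures of reactants and products were optimised once, at B3LYP-D3(BJ)/def2-SVP, and both levels use them; what is compared throughout is the electronic reaction energy in the gas phase; reaction energies are ranked with their signs, the more negative being the lower, and not ranked at 1.0 kcal/mol or less apart; both reaction energies are defined alike: the difference between the reactant and the product, each at its lowest located minimum, with the left-hand side subtracted. At B3LYP-D3(BJ)/def2-SVP the reaction energy of the 3,5-difluorophenyl member is 13.2 kcal/mol and that of the ethoxy member 9.9 kcal/mol; the difference comes to 3.3 kcal/mol, and the lower value belongs to the ethoxy member. The 3,5-difluorophenyl member has a reaction energy of 12.2 kcal/mol at B3LYP-D3(BJ)/def2-TZVP, the ethoxy member one of 8.5 kcal/mol; the two differ by 3.7 kcal/mol, with the ethoxy member the lower. The difference, the ethoxy member's reaction energy less the 3,5-difluorophenyl member's, is what a formal exchange would cost or give: the ethoxy member's reaction forwards together with the 3,5-difluorophenyl member's backwards. On going from B3LYP-D3(BJ)/def2-SVP to B3LYP-D3(BJ)/def2-TZVP the reaction energy of the 3,5-difluorophenyl member shifts by -1.0 kcal/mol, the one of the ethoxy member by -1.4 kcal/mol; the difference was -3.3 kcal/mol and becomes -3.7 kcal/mol: a change of 0.4 kcal/mol. From 242 reactions of this class 263 pairs were formed and counted: one reaction energy shifts by 0.6 kcal/mol and a pair's difference by 0.4 kcal/mol (median sizes); in eight pairs out of ten the difference changes by 0.7 kcal/mol at most; of 222 pairs with a lower member at B3LYP-D3(BJ)/def2-SVP, that member is still the lower at B3LYP-D3(BJ)/def2-TZVP in 216, the other one in none, and the call is too close in 6; that count includes this pair. Given a further pair from this class, take the difference as it stands at B3LYP-D3(BJ)/def2-SVP and use that value at B3LYP-D3(BJ)/def2-TZVP: eight pairs out of ten stay within 0.7 kcal/mol; the lower member stays the lower in 216 of 222 pairs that can be ranked; for a single reaction energy the median shift is 0.6 kcal/mol, above the difference's 0.4 kcal/mol yet under two times that; whether either level is right in itself, these counts do not say. Carried over unchanged, this pair's difference would be off by 0.4 kcal/mol, within the 0.7 kcal/mol allowed; the ranking is the same both times: the ethoxy member lies lower at B3LYP-D3(BJ)/def2-SVP and at B3LYP-D3(BJ)/def2-TZVP.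

How often such an estimate holds was counted on some computed cases of the class; for further cases it may hold less often.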